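`C[Si](C)(C)O[CH2:7][CH2:3][S@@:8](C)=[O:9]`

Look at what sits next to the reacting atoms in this drawing, where C7 bears a trimethylsilyloxy group and C3 bears a methylsulfinyl group: `C[Si](C)(C)O[CH2:7][CH2:3][S@@:8](C)=[O:9]>>C[S:8][OH:9].C[Si](C)(C)O[CH:7]=[CH2:3]`. The step drawn here, read from left to right, is a sulfoxide syn elimination. What is the starting molecule? It is a two-carbon chain, C7 and C3, with a sulfoxide at one end. C3 is a methylene carbon bonded to S8, and S8 carries a methyl group and O9 and is drawn as a stereocentre. C7 carries H7 and the oxygen of the silyl ether, and you can see that H7 stands on the carbon next to the one that bears sulfur. What do you find on the product side? Two molecules. One is a trimethylsilyl vinyl ether, with C7 and C3 as its two alkene carbons and C3 as the methylene end. The other is methanesulfenic acid, with S8 between a methyl group and O9, and the former H7 on O9. Which bonds are gone? C3-S8 breaks, and H7-C7 breaks. Which bond is new? H7-O9 forms, as H7 passes from C7 to O9. C7-C3 rises to a double bond. O9, drawn double to S8 in the reactant, is drawn single to it in the acid.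

Reaction energies are differences between the separate, relaxed molecules of the two sides; electronic energies in the gas phase are used throughout; the geometries come from B3LYP-D3(BJ)/def2-SVP and stay the same at both levels. At B3LYP-D3(BJ)/def2-SVP this step's reaction energy is 11.7 kcal/mol; at B3LYP-D3(BJ)/def2-TZVP it is 16.1 kcal/mol, a shift of +4.4 kcal/mol. Among the 87 steps counted for this class, the same change of level shifts the reaction energy by +5.3 kcal/mol in the median, by +2.9 kcal/mol to +6.2 kcal/mol in eight of ten; this step, one of those counted, lies inside that span. For a further step in this class, the class's rule gives its reaction energy at B3LYP-D3(BJ)/def2-TZVP as the one at B3LYP-D3(BJ)/def2-SVP plus 5.3 kcal/mol; the margin is 2.4 kcal/mol, that span's farthest reach from its median; the margin tells how well the one level can stand in for the other in this class, not how accurate either is. For this step the rule yields 11.7 kcal/mol plus 5.3 kcal/mol, that is 17.0 kcal/mol, against 16.1 kcal/mol at B3LYP-D3(BJ)/def2-TZVP, 0.9 kcal/mol away, inside the margin.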